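The question is how high the barrier of the step `COc1ccc([C:7]2=[CH:5][C@@:10]3(F)[C:6](=O)[O:8][C@@H:2]2[CH:3]=[CH:11]3)cc1>>O=[C:6]=[O:8].COc1ccc(-[c:7]2[cH:2][cH:3][cH:11][c:10](F)[cH:5]2)cc1` stands and what its transition state looks like.

The forecaster saw only the structures, the bonds that change, the level, the medium and the question asked; no number of the calculation was open to it. As drawn, from left to right, this step is a retro-Diels-Alder loss of carbon dioxide from the bicyclic adduct of a 2-pyrone and an alkyne.

Read off the drawing, `COc1ccc([C:7]2=[CH:5][C@:10]3(F)[CH:11]=[CH:3][C@H:2]2[O:8][C:6]3=O)cc1` is a bridged bicycle with two bridgehead carbons, C2 and C10. Three bridges join them: the alkene C5-C7, the alkene C11-C3, and the lactone unit of C6 and O8. C10 bears the fluorine, C7 bears the methoxyphenyl group, and C2 bears a hydrogen. C6 is the carbonyl carbon, bonded to C10 and to O8, and O8 is bonded to C2. Two bonds break, C10-C6 and C2-O8. The lactone bridge leaves as carbon dioxide, `O=C=O`, and the remaining carbons of the bicycle end as the fluorinated ring of the biaryl `COc1ccc(-c2cccc(F)c2)cc1`.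

The forecaster reasoned that C2-O8 should be the weaker of the two bonds. Its cleavage would leave carboxylate-like oxygen on the departing fragment and an electron-poor C2. That positive character should spread into the neighbouring alkene, with the electron-rich methoxyphenyl group on it, though the forecaster was probably mistaken to count on that group, since allylic resonance would put the charge on C5 and not on C7, where the group sits. Cleavage at C10 would instead put electron deficiency on a carbon bearing fluorine, and that was expected to be unfavourable. The forecaster concluded that C2-O8 should be stretched further than C10-C6 at the transition state. The methoxyphenyl group, on that probably mistaken view of its role, should ease the barrier by stabilizing the developing charge, and the fluorine should work mildly against it. The forecaster reasoned that a large driving force and the need to stretch one bond would place the transition state in the middle of the path.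

Energies enter here, and energies are given in free energy (low modes after Grimme, 1 atm) at ωB97M-V/def2-TZVP//B3LYP-D3(BJ)/def2-SVP in the gas phase, unless something else is named, and a barrier is counted from the reactant at its lowest located minimum. For the whole step, the calculation gives a reaction energy of -60.1 kcal/mol in free energy (low modes after Grimme, 1 atm) between the separate, relaxed molecules of the two sides at ωB97M-V/def2-TZVP//B3LYP-D3(BJ)/def2-SVP in the gas phase. The climb from `COc1ccc(C2=C[C@]3(F)C=C[C@H]2OC3=O)cc1` to the saddle point comes out as a barrier in free energy (low modes after Grimme, 1 atm) above the reactant at its lowest located minimum at ωB97M-V/def2-TZVP//B3LYP-D3(BJ)/def2-SVP in the gas phase that comes to 17.4 kcal/mol. The blind forecast of 27.0 kcal/mol for the barrier in free energy (low modes after Grimme, 1 atm) above the reactant at its lowest located minimum at ωB97M-V/def2-TZVP//B3LYP-D3(BJ)/def2-SVP in the gas phase was 9.6 kcal/mol too high.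

The geometry comes next. The optimised structures have a C10-C6 distance of 1.56 Å at the reactant end of the path and a C10-C6 distance of 1.77 Å at the transition state. The forecast of 1.90 Å for C10-C6 was 0.13 Å too long, which counts as a hit. For the carbon-oxygen bond, the same structures have a C2-O8 distance of 1.47 Å at the reactant end of the path and a C2-O8 distance of 1.90 Å at the transition state. The forecast of 2.30 Å for C2-O8 was 0.40 Å too long.

Bond orders and charges complete the description of the saddle point: charges are IAO charges and bond orders are Wiberg bond orders in the IAO basis, at B3LYP-D3(BJ)/def2-SVP. O8 carries -0.33 e on O8 at the reactant end of the path and -0.39 e on O8 at the transition state. C2 carries 0.07 e on C2 at the reactant end of the path and 0.05 e on C2 at the transition state. For C10 the calculation has 0.25 e on C10 at the reactant end of the path and 0.25 e on C10 at the transition state. For the carbonyl carbon it has 0.50 e on C6 at the reactant end of the path and 0.51 e on C6 at the transition state.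

Within the bicycle, the ring bonds at C10 show a C10-C11 bond order of 1.08 and a C10-C5 bond order of 1.08. Those at C2 show a C3-C2 bond order of 1.17 and a C2-C7 bond order of 1.12. The two drawn double bonds show a C11-C3 bond order of 1.71 and a C5-C7 bond order of 1.64. In the departing unit the saddle point has an O8-C6 bond order of 1.39.

Now the two breaking bonds. The bond order of C2-O8 at the transition state, 0.47, is smaller than that of C10-C6, 0.60. C10-C6 has covered 30% of the way to its product bond order at the transition state, and C2-O8 has covered 47% of the way to its product bond order. At the transition state, C10-C6 is less advanced than C2-O8. The saddle point has a synchronicity of 0.79 at the transition state. Along the path the bonds change in one stage. On average the two breaking bonds stand at 39% of their change in bond order at the transition state. The blind forecast that the transition state would be central does not hold: the saddle point is early.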